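In the reactant `CCO/[CH:7]=[CH:5]\[CH2:8][N:6]=[N+:3]=[N-:4]`, C7 carries an ethoxy group and one hydrogen and is double-bonded to C5, while C8, a methylene carbon joined to C5, carries the azide group through N6. The product is `CCO[C@@H:7]([CH:5]=[CH2:8])[N:4]=[N+:3]=[N-:6]`. As drawn, from left to right, this step is a [3,3]-sigmatropic shift of an allylic azide (Winstein rearrangement). The double bond of the reactant is drawn with the ethoxy group and C8 cis to each other. The azide chain of the reactant runs N6, N3, N4, with the formal positive charge on N3 and the formal negative charge on N4. On the product side, N4-C7 forms and N6-C8 breaks. C8-C5 rises to a double bond, and C5-C7 drops to a single bond. The product's C8 is a terminal methylene carbon with two hydrogens and no nitrogen. C7 bears the ethoxy group, one hydrogen, C5 and N4, and is drawn as a stereocentre. N6 is the terminal nitrogen of the product's azide group and holds the formal negative charge. By reaction energy is meant the difference between the reactant and the product, each at its lowest located minimum; one set of geometries, optimised at B3LYP-D3(BJ)/def2-SVP, serves both levels; all energies are electronic energies in the gas phase. This step's reaction energy reads 1.8 kcal/mol at B3LYP-D3(BJ)/def2-SVP and 0.4 kcal/mol at ωB97M-V/def2-TZVP; the shift is -1.4 kcal/mol. For this class (108 counted steps), the median shift is -1.6 kcal/mol and eight of ten fall between -2.5 kcal/mol and -0.5 kcal/mol; this step, one of those counted, lies inside that span. As to a further step of the class, the class's rule gives that step's reaction energy at ωB97M-V/def2-TZVP as the one at B3LYP-D3(BJ)/def2-SVP less 1.6 kcal/mol; 1.1 kcal/mol is the margin, that span's farthest reach from its median; such a margin covers the move from one level to the other and says nothing of the error left at the second. For this step the rule yields 1.8 kcal/mol less 1.6 kcal/mol, that is 0.2 kcal/mol; at ωB97M-V/def2-TZVP the calculation gives 0.4 kcal/mol, a gap of 0.2 kcal/mol, inside the margin.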